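Study note, groups straight off the drawing: `C[C:4](=O)[O:7]/[C:8](C)=[N:9]/c1ccncc1>>C[C:4](=O)[N:9](c1ccncc1)[C:8](C)=[O:7]`. As drawn, from left to right, this step is a Mumm rearrangement.

On the left, C4 is an acetyl carbon: it carries a methyl group, a doubly bonded oxygen and O7. O7 is the link in the chain, singly bonded to C4 and to C8. C8 carries a methyl group of its own, O7, and a double bond to N9. N9 has two neighbours on this side, C8 and the pyridine ring, which is joined through the ring carbon opposite the ring nitrogen. That ring has six members, one of them nitrogen, and it stands untouched on both sides of the arrow. No hydrogen moves in this step, and reactant and product are isomers: nothing enters or leaves.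

The atoms in play make up a four-atom chain, with C4 at one end, then O7, then C8, and N9 at the other end. The acetyl group on C4 passes from O7 to N9. N9-C4 forms, joining the two ends of that chain, and O7-C4 breaks. C8-O7 rises to a double bond, and C8-N9 drops to a single bond. What is new in the product is a nitrogen with three carbon neighbours: N9 now bears C4, C8 and the pyridine ring, and O7 is a carbonyl oxygen on C8, leaving two acetyl groups on one nitrogen.

Both barriers are electronic energies in the gas phase, counted from the reactant at its lowest located minimum, on geometries from B3LYP-D3(BJ)/def2-SVP. From B3LYP/def2-SVP to B3LYP-D3(BJ)/def2-SVP this step's barrier goes from 19.2 kcal/mol to 18.1 kcal/mol: by -1.1 kcal/mol. The class's own record, 52 steps computed alike: a median move of -0.9 kcal/mol, eight of ten from -1.8 kcal/mol to +0.3 kcal/mol: this step lies inside that span. The barrier at B3LYP/def2-SVP with the class's median added came within 1.2 kcal/mol of the barrier at B3LYP-D3(BJ)/def2-SVP in eight of ten or more of these steps: allow for as much on a next step of the class. For this step too the sum came within the allowance: 18.3 kcal/mol, 0.2 kcal/mol from its barrier at B3LYP-D3(BJ)/def2-SVP; with nothing added the two barriers lie 1.1 kcal/mol apart; this step is itself among the 52 steps counted.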